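Which bonds change in the step `COc1ccc([C:2]2=[C:6](C)[C:8](=O)[C:4](=[O:9])[N:1]2C)cc1>>COc1ccc(/[C:2]([C:6](C)=[C:8]=O)=[N:1]\C)cc1.[C-:4]#[O+:9]`, and how large is its barrier?

N1 carries a methyl group and stands between C2 and C4. C2 carries a para-methoxyphenyl group, C6 carries a methyl group, and C2 and C6 are joined by the one carbon-carbon double bond of the ring. C4 and C8 are neighbouring carbonyl carbons: C4 bears O9 and is bonded to N1, while C8 bears the other oxygen and is bonded to C6. The reactant is thus a five-membered ring of one nitrogen and four carbons, with two adjacent carbonyl groups.

The step drawn here, read from left to right, is a loss of carbon monoxide from a pyrrole-2,3-dione to an imidoylketene.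

C4 is the ring atom that departs. It is held in the ring by two bonds, N1-C4 and C4-C8, and both break in this step. No bond forms between atoms that were separate in the reactant. C4 goes off with O9 as carbon monoxide: C4-O9 is drawn as a double bond in the reactant and as a triple bond in the free molecule, with a negative formal charge on C4 and a positive one on O9. The ring is open at the gap left by C4, and N1 and C8 are now the ends of a chain. In the same step, C6-C2 drops to a single bond, while N1-C2 and C8-C6 each rise to a double bond. The open-chain product is therefore new in two places: an imine at N1-C2, with the methyl group on N1 and the para-methoxyphenyl group on C2, and a ketene at C8-C6, with the methyl group on C6 and C8 doubly bonded to both C6 and its oxygen.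

Both barriers are electronic energies in the gas phase, counted from the reactant at its lowest located minimum, on geometries from B3LYP-D3(BJ)/def2-SVP. From B3LYP/def2-SVP to B3LYP-D3(BJ)/def2-SVP this step's barrier goes from 52.0 kcal/mol to 51.3 kcal/mol: by -0.7 kcal/mol. For that change the class's median is -0.5 kcal/mol over 84 steps computed alike; eight of ten lie between -1.0 kcal/mol and -0.1 kcal/mol; this step lies inside that span. The class's median move, -0.5 kcal/mol, is small: what counts on a next step of this class computed alike is the allowance: the barrier at B3LYP/def2-SVP with the median added came within 0.5 kcal/mol of the barrier at B3LYP-D3(BJ)/def2-SVP in eight of ten or more of these steps. For this step too the sum came within the allowance: 51.5 kcal/mol, 0.2 kcal/mol from its barrier at B3LYP-D3(BJ)/def2-SVP.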